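`C[N+:6](C)(C)[N-:4][C:5](=[O:7])[c:9]1ccncc1`

The bonds C9-N4, C9-C5 and N4-N6 are the ones to be made and broken in `C[N+:6](C)(C)[N-:4][C:5](=[O:7])[c:9]1ccncc1>>C[N:6](C)C.c1c[c:9]([N:4]=[C:5]=[O:7])ccn1`. As drawn, from left to right, this step is a Curtius-type rearrangement of an N-acyl aminimide, the carbon group passing from the acyl carbon to nitrogen as the tertiary amine leaves. The reactant carries two formal charges on neighbouring nitrogen atoms. N6 is the cationic centre, bonded to three methyl groups and to N4. N4 is the anionic centre, with two bonds as drawn, one to N6 and one to the acyl carbon C5. C5 bears a double bond to O7 and a single bond to C9. C9 is a carbon of a six-membered pyridine ring, and it stands opposite the ring nitrogen. Cleavage of N4-N6 releases N6 with its three methyl groups as the neutral tertiary amine trimethylamine, `CN(C)C`. C9-C5 breaks, C9-N4 forms, and C5-N4 rises to a double bond. What is new in the second product, `[O:7]=[C:5]=[N:4][c:9]1ccncc1`, is the isocyanate group: N4 now bears the pyridine ring and C5, and C5 bears double bonds to N4 and O7. Both products are neutral. Both barriers start from the reactant at its lowest located minimum; B3LYP-D3(BJ)/def2-SVP is the level of geometries, harmonic frequencies and energies alike; the gas is ideal, 1 atm, 298.15 K; in this class one molecule passes through the saddle point. The Gibbs free energy of activation is the electronic barrier plus the changes in zero-point energy and thermal enthalpy, plus the entropy term, which is minus the temperature times the change in entropy. In electronic energy the barrier is 36.7 kcal/mol, in free energy 30.8 kcal/mol: this step's correction comes to -5.9 kcal/mol. Four in five of 33 counted steps of the class show a correction from -6.1 kcal/mol to -5.3 kcal/mol, median -5.8 kcal/mol; this step's correction lies inside that range. The electronic barrier of a further step, lowered by 5.8 kcal/mol, estimates the barrier in free energy; the margin, 0.5 kcal/mol, was enough for at least four in five counted steps. For this step the median correction gives 30.9 kcal/mol, the computed barrier 30.8 kcal/mol: a gap of 0.1 kcal/mol, inside the margin.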